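In `C[C:2](=[O:10])[C:1](C1CCCC1)=[C:8]=[O:4].C[C:9]#[CH:5]>>C[c:2]1[o:10][c:9](C)[cH:5][c:8](=[O:4])[c:1]1C1CCCC1`, the bonds that have to be made are O10-C9 and C8-C5, and no pair of atoms bonded on the left comes apart. The step drawn here, read from left to right, is a [4+2] cycloaddition of an alpha-oxoketene with an alkyne to a 4H-pyran-4-one. Two molecules stand on the left. One is `C[C:2](=[O:10])[C:1](=[C:8]=[O:4])C1CCCC1`, the alpha-oxoketene: its ketene carbon C8 is double-bonded to O4 and to C1, and C1 carries a cyclopentyl group and the acetyl carbon C2, whose oxygen is O10. The other is `[CH:5]#[C:9]C`, the alkyne, in which C9 bears a methyl group and C5 bears one hydrogen. One molecule stands on the right, `C[c:9]1[cH:5][c:8](=[O:4])[c:1](C2CCCC2)[c:2](C)[o:10]1`, with a six-membered ring made up of C2, O10, C9, C5, C8 and C1. The new bond O10-C9 joins the acetyl oxygen to the alkyne carbon with the methyl group, and the new bond C8-C5 joins the ketene carbon to the alkyne carbon with the hydrogen. O10-C2 drops to a single bond, C1-C8 drops to a single bond, and C2-C1 rises to a double bond. C9-C5, a triple bond on the left, is a double bond in the ring. Both levels are run on one set of geometries, from B3LYP-D3(BJ)/def2-SVP; reaction energies are differences between the separate, relaxed molecules of the two sides; the energies are electronic, in the gas phase. For this step the calculation gives a reaction energy of -58.4 kcal/mol at B3LYP/def2-SVP and of -64.6 kcal/mol at B3LYP-D3(BJ)/def2-SVP: a shift of -6.2 kcal/mol. Among the 277 steps counted for this class, the median shift is -6.0 kcal/mol, with eight of ten between -7.2 kcal/mol and -4.8 kcal/mol; among those counted, this step lies inside that span. For a further step of this class, its reaction energy at B3LYP/def2-SVP less 6.0 kcal/mol stands for the one at B3LYP-D3(BJ)/def2-SVP, allowing 1.2 kcal/mol, that span's farthest reach from its median; the margin tells how well the one level can stand in for the other in this class, not how accurate either is. Applied to this step, the rule turns -58.4 kcal/mol into -64.4 kcal/mol (less 6.0 kcal/mol); the calculation at B3LYP-D3(BJ)/def2-SVP has -64.6 kcal/mol; the two values lie 0.2 kcal/mol apart, inside the margin.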